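Let us begin with what the forecaster has on the board: the structures and the bonds that change, and no number of the calculation. We draw the step as `CCn1cc(C(C)=O)c(=O)c2cc(N3CCCC3)[c:4](cc21)[Cl:5].[n-:9]1cccc1>>O=C(C)c1cn(CC)c2c(cc([c:4](c2)-[n:9]2cccc2)N2CCCC2)c1=O.[Cl-:5]`. The drawing shows an attack of an anionic nucleophile at a halogen-bearing aromatic carbon. In the substrate C4 carries Cl5, and the ring carbon next to C4 carries the nitrogen of a saturated five-membered ring. In the pyrrolide the formal negative charge sits on N9. Reading across the arrow, C4-N9 forms and C4-Cl5 breaks.

Now we follow the forecaster's reasoning. The forecaster reasoned that the quinolone carbonyl para to C4 could take up negative charge from the ring. It thought the acetyl group would help more weakly. The neighbouring pyrrolidine group was expected to work against the attack by pushing electrons toward the place where charge must gather. The forecaster judged pyrrolide a middling nucleophile because its charge would be spread over its ring. It also assumed that ion-dipole contacts would hold the anion firmly before any attack. The forecaster concluded that these effects should weigh on the barrier. From the same points it expected a transition state late in the approach of N9. The C4-N9 bond should be well formed but long there. The C4-Cl5 bond should be clearly stretched, with the departure of chloride incomplete.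

Let us turn to the calculation. Behind the coordinates and energies stands the neural network potential OrbMol v2. Gas-phase electronic energy is meant, measured from the complex of the two partners. For the step as a whole we write down a reaction energy of -35.2 kcal/mol, between the two end minima, the products staying together as one complex. The climb to the saddle point comes out as a barrier of 14.9 kcal/mol. The blind guess of 23.0 kcal/mol for the barrier proved 8.1 kcal/mol too high. The barrier is counted from a single conformer and arrangement of the partners, and a lower one may exist.

We look next at the saddle point itself. Wiberg bond orders and charges were computed with GFN2-xTB. This structure carries a C4-N9 bond order of 0.41 at the saddle and a C4-Cl5 bond order of 0.91. Of the two partners, the pyrrolide has given up electron density at the transition state, and the substrate has taken up electron density at the transition state.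

Lengths come next. For the new bond we note C4-N9 of length 1.43 Å at the product end and C4-N9 at 1.95 Å in the transition state. The forecast of 1.85 Å for C4-N9 came out 0.10 Å too short. The carbon-chlorine bond gives us C4-Cl5 at 1.74 Å at the start of the path and C4-Cl5 at 1.79 Å in the transition state. The forecast of 2.15 Å for C4-Cl5 lay 0.36 Å too long. The potential was fitted to ωB97M-V/def2-TZVPD. One shift fitted to DFT on related steps lowered the energy of the saddle point by three tenths of a kcal/mol.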